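We put the step on the board, `O=C1CC[N+:7](=[CH2:1])[N-:9]1.CCC(=O)/[CH:6]=[CH:8]\C>>CCC(=O)[C@H:6]1[N:9]2C(=O)CC[N:7]2[CH2:1][C@H:8]1C`, and begin with what sits on the reacting atoms. The left-hand molecule is a five-membered ring with a carbonyl group in it. C1 is a methylene end on the ring nitrogen N7, which carries the formal positive charge. N9 is bonded to N7, carries the formal negative charge and stands next to the ring carbonyl group. On the alkene, C6 bears the propanoyl group and C8 bears the methyl group. Reading across the arrow, C1-C8 forms and N9-C6 forms. C1-N7 drops to a single bond, and C8-C6 drops to a single bond.

The step drawn here, read from left to right, is a 1,3-dipolar cycloaddition of an azomethine imine to an alkene.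

The forecaster reasoned that the alkene was electron-poor and the dipole fairly electron-rich at N9, so the orbital match should be reasonable. It reasoned that putting N9 on the acyl-bearing carbon would cost some of the polarization benefit, and it expected a barrier somewhat higher than for the most favourable alignment. It expected a value near the middle of the range for dipolar additions to electron-poor alkenes. The forecaster reasoned that turning two pi bonds into two sigma bonds and neutralizing the dipole should make the step strongly downhill. It thought that lost delocalization in the dipole and the new fused ring system would temper that release.

So how high is the climb? We fix our convention: what follows is electronic energy at ωB97M-V/def2-TZVP on geometries from B3LYP-D3(BJ)/def2-SVP in the gas phase, with each barrier counted from the separated molecules, wherever nothing else is named. The transition state computed for this step is the exo one; the endo one lies lower in energy. The calculation gives a 6.2 kcal/mol barrier at ωB97M-V/def2-TZVP//B3LYP-D3(BJ)/def2-SVP in the gas phase, in electronic energy, above the separated molecules. The blind forecast of 16.5 kcal/mol for the barrier in electronic energy above the separated molecules at ωB97M-V/def2-TZVP//B3LYP-D3(BJ)/def2-SVP in the gas phase came out 10.3 kcal/mol too high.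

Now we walk through the kinds of energy, one column at a time. Next on the board comes an 8.0 kcal/mol barrier at ωB97M-V/def2-TZVP//B3LYP-D3(BJ)/def2-SVP in the gas phase, in electronic energy with zero-point energy, above the separated molecules. Beside it we write a 7.2 kcal/mol barrier at ωB97M-V/def2-TZVP//B3LYP-D3(BJ)/def2-SVP in the gas phase, in enthalpy, above the separated molecules. Going from electronic energy to enthalpy at B3LYP-D3(BJ)/def2-SVP in the gas phase moves the barrier, counted from the separated molecules, by 1.0 kcal/mol: the two values count as about the same.

The free energy of activation is the Gibbs energy gap between the saddle point and the starting molecules, with the thermal and entropy terms included. Our free-energy column opens with a 22.1 kcal/mol barrier at ωB97M-V/def2-TZVP//B3LYP-D3(BJ)/def2-SVP in the gas phase, in free energy (harmonic, 1 atm), above the separated molecules. Going from electronic energy to free energy (harmonic, 1 atm) at B3LYP-D3(BJ)/def2-SVP in the gas phase raises the barrier, counted from the separated molecules, by 15.9 kcal/mol. For the low modes, the calculation has a 22.2 kcal/mol barrier at ωB97M-V/def2-TZVP//B3LYP-D3(BJ)/def2-SVP in the gas phase, in free energy (low modes after Grimme, 1 atm), above the separated molecules. The standard state is the final thing we vary. Here we note a 20.2 kcal/mol barrier at ωB97M-V/def2-TZVP//B3LYP-D3(BJ)/def2-SVP in the gas phase, in free energy (harmonic, 1 M), above the separated molecules. Its partner for the low modes is a 20.3 kcal/mol barrier at ωB97M-V/def2-TZVP//B3LYP-D3(BJ)/def2-SVP in the gas phase, in free energy (low modes after Grimme, 1 M), above the separated molecules.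

Where does the step lead? The path carries a -25.9 kcal/mol reaction energy at B3LYP-D3(BJ)/def2-SVP in the gas phase, in electronic energy, between the minima at the two ends of the path. Its ends also show a -31.3 kcal/mol reaction energy at ωB97M-V/def2-TZVP//B3LYP-D3(BJ)/def2-SVP in the gas phase, in electronic energy, between the minima at the two ends of the path. The overall step has a -45.6 kcal/mol reaction energy at ωB97M-V/def2-TZVP//B3LYP-D3(BJ)/def2-SVP in the gas phase, in electronic energy, between the separate, relaxed molecules of the two sides. The blind forecast of -31.0 kcal/mol for the reaction energy in electronic energy between the separate, relaxed molecules of the two sides at ωB97M-V/def2-TZVP//B3LYP-D3(BJ)/def2-SVP in the gas phase came out 14.6 kcal/mol too high.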